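We write the step on the board, `Clc1cccc(C2([S@@H+:1][SiH2-:7])CC2)c1>>Clc1cccc(C2([S:1][SiH3:7])CC2)c1`, and begin with the bonds: Si7-H1 has to be made and S1-H1 has to be broken. As drawn, from left to right, this step is a shift of a hydrogen from sulfur to silicon in the Lewis adduct of a silylene with a single thiol molecule, the second half of the insertion into the S-H bond, computed in the gas phase. Let us read the left side slowly. S1 carries H1, Si7 and a carbon of a three-membered ring, and that same ring carbon bears a phenyl ring with chlorine at a meta position. S1 has a formal positive charge and Si7 a formal negative charge. On the right side both charges are gone: S1 is a neutral sulfur between that ring carbon and silicon, and Si7 holds the former H1 beside its two other hydrogens.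

The saddle point between these two ends and the minima on both sides are optimised at B3LYP-D3(BJ)/def2-SVP. Every other level we look at today is a single point on those geometries. Two questions stand open on the board. How high is the barrier for moving H1 across from S1 to Si7 at each level? And how far does the number differ from one level to the next? For all that comes, energies are given in electronic energy at B3LYP-D3(BJ)/def2-SVP in the gas phase and a barrier is counted from the reactant at its lowest located minimum, unless something else is named.

We take the shifts before the barriers themselves, one level at a time. We begin with the pair that shares a functional and differs in basis set. From B3LYP-D3(BJ)/def2-SVP to M06-2X/6-31G(d)//B3LYP-D3(BJ)/def2-SVP the barrier, counted from the reactant at its lowest located minimum, rises by 4.2 kcal/mol; both barriers are in electronic energy in the gas phase. With the second member of that pair, from B3LYP-D3(BJ)/def2-SVP to M06-2X/6-311+G(d,p)//B3LYP-D3(BJ)/def2-SVP the barrier, counted from the reactant at its lowest located minimum, rises by 2.6 kcal/mol; both barriers are in electronic energy in the gas phase. Now we keep that basis set and turn to another functional: from B3LYP-D3(BJ)/def2-SVP to ωB97X-D/6-311+G(d,p)//B3LYP-D3(BJ)/def2-SVP the barrier, counted from the reactant at its lowest located minimum, rises by 2.1 kcal/mol; both barriers are in electronic energy in the gas phase. Next comes a level with another functional and another basis set: from B3LYP-D3(BJ)/def2-SVP to ωB97M-V/def2-TZVP//B3LYP-D3(BJ)/def2-SVP the barrier, counted from the reactant at its lowest located minimum, rises by 4.5 kcal/mol; both barriers are in electronic energy in the gas phase. With that basis set kept and one further functional, from B3LYP-D3(BJ)/def2-SVP to PBE0-D3(BJ)/def2-TZVP//B3LYP-D3(BJ)/def2-SVP the barrier, counted from the reactant at its lowest located minimum, rises by 1.4 kcal/mol; both barriers are in electronic energy in the gas phase.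

Now the barriers themselves, in the same order, and we start where the geometries come from. H1 crosses from S1 to Si7 over a barrier of 15.1 kcal/mol above the reactant at its lowest located minimum, in electronic energy at B3LYP-D3(BJ)/def2-SVP in the gas phase. Our pair opens with a barrier of 19.3 kcal/mol above the reactant at its lowest located minimum, in electronic energy at M06-2X/6-31G(d)//B3LYP-D3(BJ)/def2-SVP in the gas phase. Its second member carries a barrier of 17.7 kcal/mol above the reactant at its lowest located minimum, in electronic energy at M06-2X/6-311+G(d,p)//B3LYP-D3(BJ)/def2-SVP in the gas phase. Next on the board we write a barrier of 17.2 kcal/mol above the reactant at its lowest located minimum, in electronic energy at ωB97X-D/6-311+G(d,p)//B3LYP-D3(BJ)/def2-SVP in the gas phase. Then comes a barrier of 19.6 kcal/mol above the reactant at its lowest located minimum, in electronic energy at ωB97M-V/def2-TZVP//B3LYP-D3(BJ)/def2-SVP in the gas phase. The list closes with a barrier of 16.5 kcal/mol above the reactant at its lowest located minimum, in electronic energy at PBE0-D3(BJ)/def2-TZVP//B3LYP-D3(BJ)/def2-SVP in the gas phase.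

Now the whole step, from the left side to the right side, in the same order. Between the two minima, with Si7-H1 made and S1-H1 broken, the calculation gives a -44.5 kcal/mol reaction energy between the reactant and the product, each at its lowest located minimum, in electronic energy at B3LYP-D3(BJ)/def2-SVP in the gas phase. Beside it we place a -47.3 kcal/mol reaction energy between the reactant and the product, each at its lowest located minimum, in electronic energy at M06-2X/6-31G(d)//B3LYP-D3(BJ)/def2-SVP in the gas phase. The pair continues with a -45.9 kcal/mol reaction energy between the reactant and the product, each at its lowest located minimum, in electronic energy at M06-2X/6-311+G(d,p)//B3LYP-D3(BJ)/def2-SVP in the gas phase. Next we write a -47.1 kcal/mol reaction energy between the reactant and the product, each at its lowest located minimum, in electronic energy at ωB97X-D/6-311+G(d,p)//B3LYP-D3(BJ)/def2-SVP in the gas phase. Then comes a -45.5 kcal/mol reaction energy between the reactant and the product, each at its lowest located minimum, in electronic energy at ωB97M-V/def2-TZVP//B3LYP-D3(BJ)/def2-SVP in the gas phase. We end the column with a -44.9 kcal/mol reaction energy between the reactant and the product, each at its lowest located minimum, in electronic energy at PBE0-D3(BJ)/def2-TZVP//B3LYP-D3(BJ)/def2-SVP in the gas phase.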